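`C/[C:7](O)=[C:3](/C)[N:1](N)[CH:5]=O`

The ring of atoms in which the bonds change has four members at the saddle point of this step, N1, C3, C7 and C5: `C/[C:7](O)=[C:3](/C)[N:1](N)[CH:5]=O>>C[C:7](O)([CH:5]=O)/[C:3](C)=[N:1]/N`. A carbon-carbon bond forms, a carbon-nitrogen bond breaks, a carbon-nitrogen single bond becomes a double bond and a carbon-carbon double bond becomes a single bond: this step and the other members of its class, steps that start from one molecule, taken from two public data sets and computed anew, share this pattern of bonds. In the steps of one class the same bonds change and the same ones share an atom; the members have at most 10 non-hydrogen atoms.

The reactant is one open-chain molecule in which a carbon-carbon double bond joins C7 to C3. C7 carries a hydroxyl group and a methyl group, and C3 carries a methyl group and N1. As drawn, the two methyl groups stand trans across this double bond, which places the hydroxyl group on the same side as the methyl group of C3. N1 has three neighbours: C3, a terminal amino group and C5, the carbon of a formyl group. In the step, the C7-C5 bond forms between the hydroxyl-bearing carbon and the formyl carbon, and the N1-C5 bond breaks. The N1-C3 bond rises to a double bond, and the C3-C7 bond drops to a single bond. The product is a hydrazone, with the amino group on N1 trans to C7 across the new double bond, and C7 is now a quaternary carbon bearing the hydroxyl group, a methyl group, the formyl group and C3.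

The two barriers told here count from the minimum at the reactant end of the path; in this class one molecule passes through the saddle point; all at B3LYP-D3(BJ)/def2-SVP in the gas phase, the geometries and harmonic frequencies too. The zero-point energy is the vibrational energy left at absolute zero; the saddle point's share less the starting point's is added to the electronic barrier. A correction of -1.9 kcal/mol leads from this step's barrier of 61.7 kcal/mol in electronic energy to 59.8 kcal/mol with zero-point energy. 194 steps of the class are counted: their median correction is -2.3 kcal/mol, and four of five run from -3.1 kcal/mol to -1.6 kcal/mol; this step's correction lies inside that range. With only the electronic barrier of a further step in hand: take off 2.3 kcal/mol, keep 0.8 kcal/mol as margin; at least four of five counted steps lay inside. For this step the median correction gives 59.4 kcal/mol, the computed barrier 59.8 kcal/mol: a gap of 0.4 kcal/mol, inside the margin.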